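`COC(=O)[c:5]1c(=O)o[cH:4][cH:3][cH:2]1.CS/[CH:7]=[CH:6]/C`

The first ring carries an ester group on C5, and C5 stands next to the ring carbonyl carbon. C4 carries a hydrogen and is bonded to the ring oxygen. In the alkene, a methylthio group sits on C7 and a methyl group sits on C6.

What do these two molecules do with each other? The step as drawn is `COC(=O)[c:5]1c(=O)o[cH:4][cH:3][cH:2]1.CS/[CH:7]=[CH:6]/C>>COC(=O)[C@@:5]12C(=O)O[C@@H:4]([CH:3]=[CH:2]1)[C@H:6](C)[C@H:7]2SC`. The step drawn here, read from left to right, is a Diels-Alder reaction of a 2-pyrone with an alkene.

Which bonds must change? C5-C7 forms and C4-C6 forms, so the ester-bearing ring carbon meets the sulfur-bearing carbon, and the oxygen-bearing ring carbon meets the methyl-bearing carbon. C7-C6 drops to a single bond. C5-C2 drops to a single bond, C3-C4 drops to a single bond, and C2-C3 rises to a double bond.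

How high is the pass between the two ends, and what does that height mean? Unless something else is named, an energy here is an electronic energy at ωB97M-V/def2-TZVP on geometries from B3LYP-D3(BJ)/def2-SVP in the gas phase, and a barrier is counted from the separated molecules. For this saddle point the calculation arrives at a 15.1 kcal/mol barrier in electronic energy above the separated molecules at ωB97M-V/def2-TZVP//B3LYP-D3(BJ)/def2-SVP in the gas phase.

Is the separated pair the one possible start? The same saddle point also stands at a 23.5 kcal/mol barrier in electronic energy above the complex of the two partners at ωB97M-V/def2-TZVP//B3LYP-D3(BJ)/def2-SVP in the gas phase.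

How far apart do the two zeros lie on the level used for the geometries? Counted from the complex of the two partners the barrier in electronic energy at B3LYP-D3(BJ)/def2-SVP in the gas phase is 12.0 kcal/mol higher than counted from the separated molecules. Keep basis-set superposition in mind: with a double-zeta basis, partners that sit close use each other's basis functions, so the complex and the saddle point both come out a few kcal/mol too low relative to the separated molecules.

Now the structures stay fixed and the method for the energy changes. What does each method give? Keeping the structures of the saddle point and of the minima on both sides as B3LYP-D3(BJ)/def2-SVP gave them, the barrier in electronic energy above the separated molecules in the gas phase is 9.1 kcal/mol at B3LYP-D3(BJ)/def2-SVP, 24.3 kcal/mol at B3LYP/6-31G(d), 10.2 kcal/mol at B3LYP-D3(BJ)/6-31G(d), 10.2 kcal/mol at PBE0-D3(BJ)/def2-TZVP and 15.1 kcal/mol at ωB97M-V/def2-TZVP.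

How large is the step from the geometry's own level to each of two others? Going from B3LYP-D3(BJ)/def2-SVP to B3LYP/6-31G(d)//B3LYP-D3(BJ)/def2-SVP, in electronic energy in the gas phase, raises the barrier, counted from the separated molecules, by 15.1 kcal/mol. Likewise, going from B3LYP-D3(BJ)/def2-SVP to PBE0-D3(BJ)/def2-TZVP//B3LYP-D3(BJ)/def2-SVP, in electronic energy in the gas phase, raises the barrier, counted from the separated molecules, by 1.1 kcal/mol.

Where does the step lead? The path has a -13.8 kcal/mol reaction energy in electronic energy between the minima at the two ends of the path at B3LYP-D3(BJ)/def2-SVP in the gas phase. The step has a -22.7 kcal/mol reaction energy in electronic energy between the minima at the two ends of the path at ωB97M-V/def2-TZVP//B3LYP-D3(BJ)/def2-SVP in the gas phase.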